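`[CH2:1]=[CH2:8].C1CCC([C:5](=[O:4])[O:2][OH:10])C1>>[CH2:1]1[CH2:8][O:10]1.C1CCC([C:5]([OH:4])=[O:2])C1`

`N#CC[CH:8]=[CH2:1].C1CCC([C:5](=[O:4])[O:2][OH:10])C1>>N#CC[C@@H:8]1[CH2:1][O:10]1.C1CCC([C:5]([OH:4])=[O:2])C1`

The two reactions shown share their class: either one, taken from left to right as drawn, is an epoxidation of an alkene by a peracid (the Prilezhaev reaction).

In both the hydrogen member and the cyanomethyl member, the left-hand side holds the same peracid, a five-membered carbon ring that carries a peroxy acid group, and the right-hand side holds the carboxylic acid of that ring beside an epoxide. In the peroxy acid group, C5 bears O4 by a double bond and O2 by a single bond, O2 is joined to O10, and O10 carries H10. The other molecule on the left is an alkene with its double bond between C1 and C8. The epoxide on the right is a three-membered ring. The right-hand side has three bonds that the left-hand side lacks: C1-O10 and C8-O10, which close the epoxide at O10, and H10-O4, which places H10 on O4. Gone are O10-H10 and O10-O2. As drawn, C1-C8 drops to a single bond, O2-C5 rises to a double bond, and C5-O4 drops to a single bond. The one group changed stands on C8: a hydrogen in the hydrogen member, a cyanomethyl group in the cyanomethyl member. C8 is itself an atom whose bonds change, and the group stays on it on both sides, in the alkene and then in the epoxide.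

Lower means more negative or less positive, and a lower member is named only where the two differ by more than 1.0 kcal/mol; the four numbers rest on the structures optimised at B3LYP-D3(BJ)/def2-SVP; right-hand side less left-hand side, taken between the separate, relaxed molecules of the two sides: that is either member's reaction energy; neither the kind of energy nor the medium changes: each number is an electronic reaction energy in the gas phase. The reaction energies at B3LYP/def2-SVP are -46.2 kcal/mol (the hydrogen member) and -47.6 kcal/mol (the cyanomethyl member), so that the cyanomethyl member lies 1.4 kcal/mol lower. At B3LYP-D3(BJ)/def2-SVP, -45.8 kcal/mol is computed as the reaction energy of the hydrogen member, -47.1 kcal/mol as that of the cyanomethyl member; the cyanomethyl member's reaction energy is the lower of the two, by 1.3 kcal/mol. Subtracting the hydrogen member's reaction energy from the cyanomethyl member's gives the energy of a formal exchange: the cyanomethyl member's reaction forwards, the hydrogen member's backwards. The hydrogen member's reaction energy shifts by +0.4 kcal/mol between B3LYP/def2-SVP and B3LYP-D3(BJ)/def2-SVP; the cyanomethyl member's shifts by +0.5 kcal/mol; that takes the difference from -1.4 kcal/mol to -1.3 kcal/mol: a change of 0.1 kcal/mol. For 756 counted pairs from 492 reactions of the class, a reaction energy shifts by 0.1 kcal/mol in the median, a difference by 0.1 kcal/mol (sizes only); eight in ten differences change by 0.2 kcal/mol at most; of 426 pairs with a lower member at B3LYP/def2-SVP, that member is still the lower at B3LYP-D3(BJ)/def2-SVP in 410, the other one in none, and the call is too close in 16; this pair is one of the pairs counted for the class. For a pair of the class that was not counted, no correction is applied: the difference at B3LYP/def2-SVP is taken over at B3LYP-D3(BJ)/def2-SVP, and eight times out of ten that misses by 0.2 kcal/mol or less; the lower member stays the lower in 410 of 426 pairs that can be ranked; single reaction energies are shifted no more than differences in this class: 0.1 kcal/mol against 0.1 kcal/mol in the median; the accuracy of either level is not what these counts test. Carried over unchanged, this pair's difference would be off by 0.1 kcal/mol, within the 0.2 kcal/mol allowed; the ranking is the same both times: the cyanomethyl member lies lower at B3LYP/def2-SVP and at B3LYP-D3(BJ)/def2-SVP.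

How often such an estimate holds was counted on some computed cases of the class; for further cases it may hold less often.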